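`N/[N:5]=[CH:3]/[CH2:1][CH:9]=O`

In the reactant, N5 carries an amino group and is joined to C3 by a double bond. C3 bears one hydrogen and is bonded to C1, a methylene carbon. C1 is bonded in turn to C9, the carbon of a formyl group. The four reacting atoms therefore lie in an open chain, N5, C3, C1, C9, with the amino group on one end of it and the formyl oxygen on the other. The reaction as drawn is `N/[N:5]=[CH:3]/[CH2:1][CH:9]=O>>N[N:5]([CH:9]=O)[CH:3]=[CH2:1]`. On the right of the arrow, N5 bears three groups: the amino group, the formyl group and a vinyl group made up of C3 and C1. C1 is now a terminal methylene carbon, joined to C3 alone. The formyl group has passed from C1 to N5, and no hydrogen has changed its place. The bond from N5 to the amino nitrogen is drawn single on both sides, and the carbon-oxygen double bond of the formyl group is drawn unchanged. One bond forms and one breaks: C9-N5 forms, C1-C9 breaks. The double bond shifts along the chain as well: C1-C3 rises to a double bond, and C3-N5 drops to a single bond.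

Three things are open. Is there a single saddle point between the two ends of the path, or an intermediate on the way? Where along the path does the transition state lie, and how high does it stand? And do C9-N5 and C1-C9 change together, or one after the other? By bond order is meant the Wiberg bond order in the IAO basis. Throughout, energies are given in electronic energy at B3LYP-D3(BJ)/def2-SVP in the gas phase, unless something else is named, and a barrier is counted from the minimum at the reactant end of the path. In the calculation, the path runs in one stage.

At the transition state the reacting atoms form a ring of four atoms. The atom to watch is C9, bonded to C1 at one end of the path and to N5 at the other. At 50% of the stretch of the path in which the bonds change the electronic energy at B3LYP-D3(BJ)/def2-SVP in the gas phase is 44.3 kcal/mol above the minimum at the reactant end of the path, with C9-N5 at 1.59 Å (bond order 0.71), C1-C9 at 1.89 Å (0.58). Where does the transition state itself lie? The transition state lies at 51% of the stretch of the path in which the bonds change, and judged by how far the bond changes have come, the transition state is central. How high the saddle point stands is the next matter. The calculation gives a barrier of 44.3 kcal/mol in electronic energy above the minimum at the reactant end of the path at B3LYP-D3(BJ)/def2-SVP in the gas phase. Beside it stands a barrier of 45.1 kcal/mol in electronic energy above the minimum at the reactant end of the path at ωB97M-V/def2-TZVP//B3LYP-D3(BJ)/def2-SVP in the gas phase.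

Which of the two bonds on C9 has come further at this saddle point? At the transition state, C9-N5 is further along than C1-C9. Along the path, C9-N5 is half changed at 44% of the stretch of the path in which the bonds change, and C1-C9 is half changed at 53% of that stretch.

On the product side of the saddle point, the next thing to look at is the same pair of bonds on C9. At 75% of the stretch of the path in which the bonds change the electronic energy at B3LYP-D3(BJ)/def2-SVP in the gas phase is 21.1 kcal/mol above the minimum at the reactant end of the path, with C9-N5 at 1.43 Å (bond order 1.01), C1-C9 at 2.36 Å (0.10). The point at 75% of that stretch is not the path's end: its energy stands 28.6 kcal/mol above the minimum at the product end of the path. The step as a whole comes with a reaction energy of -7.5 kcal/mol in electronic energy between the minima at the two ends of the path at B3LYP-D3(BJ)/def2-SVP in the gas phase.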